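How high is the barrier when this azide meets this alkyne, and how long are the two new bonds at the saddle point?

Let us begin with the drawn structures: `C(c1n(ccc1)C)(=O)/C=C/c1ccc(OC[C:3]#[CH:6])c(c1)OC.C1C([N:7]=[N+:4]=[N-:5])CCCC1>>C1CC([n:7]2[c:3](COc3c(OC)cc(/C=C/C(=O)c4n(C)ccc4)cc3)[cH:6][n:5][n:4]2)CCC1`. This is a cycloaddition of an azide to a terminal alkyne that gives the 1,5-triazole. On the left, C3 carries the oxymethylene group that links the alkyne to the aromatic ring, and C6 is the terminal carbon with its hydrogen. In the azide, N7 carries the cyclohexyl ring, N4 is the central nitrogen and N5 is the terminal one. On the right, C6-N5 and C3-N7 are new bonds. The product holds a five-membered triazole ring. The rest of the substrate, with its enone and its pyrrole, is the same on both sides.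

Before any numbers, let us follow a blind forecast. The forecaster was shown the structures, the changing bonds, the method and what was asked, and no number. The forecaster judged the alkyne essentially unactivated. It reasoned that the ether oxygen would withdraw only mildly, and it thought the enone and the pyrrole too remote to offer electronic help. The forecaster expected the barrier to come mainly from bending the azide and the alkyne out of their linear shapes. It expected contact between the cyclohexyl ring and the oxymethylene group to add a little. It also reasoned that the attraction between the two reactants would be partly lost at the compact transition state. That loss should add to the barrier as well.

For the new bonds, the forecaster expected the azide terminus N5 to approach the unhindered terminal carbon C6 closely. C6-N5 should then be the shorter of the two. The forecaster reasoned that the cyclohexyl and oxymethylene groups would hold C3-N7 back, and it expected that bond to be the longer one.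

Now to the calculation. Energies and structures were produced by the neural network potential OrbMol v2. The potential stands in for ωB97M-V/def2-TZVPD. Energies and geometries both carry a correction from a small network taught on similar steps at the potential's target DFT level. Values are gas-phase electronic energy, counted from the complex of both partners.

The energy balance of the step is a -70.4 kcal/mol reaction energy, from one end of the path to the other. For the height of the step, the computation finds a 22.4 kcal/mol barrier. The blind guess of 25.0 kcal/mol for the barrier came out 2.6 kcal/mol too high. The barrier counts from a single conformer and arrangement of the partners, and a lower one is not ruled out.

Next we look at the bonds themselves. The charges and the Wiberg bond orders are from GFN2-xTB. The alkyne part shows a C6-C3 bond order of 2.57 at the saddle, and the azide part shows an N7-N4 bond order of 1.49 and an N4-N5 bond order of 2.04. The two forming bonds show a C6-N5 bond order of 0.30 and a C3-N7 bond order of 0.25.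

As a yardstick for the distances, the product structure has C6-N5 measuring 1.35 Å at the end of the path and C3-N7 at 1.35 Å at the path's end.

Now the distances at the transition state. The optimised structure shows a C6-N5 distance of 2.09 Å in the transition state. The guess of 2.10 Å for C6-N5 turned out 0.01 Å too long. The other new bond appears with C3-N7 of length 2.16 Å at the saddle point. The guess of 2.28 Å for C3-N7 came out 0.12 Å too long.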